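Let us take this case the way the forecaster had to take it. What could the forecaster see? Only the drawn structures, the list of bonds that change, and the question. What could it see of the energies, lengths or bond orders? Nothing at all.

Here is the whole step: `C=[C:3]([C:7](N)=[C:4](N)[NH2:1])[CH3:6]>>[CH4:6].[H]/[N:1]=[C:4](\N)[C:7](N)=[C:3]=C`. You have one reactant, `C=[C:3]([CH3:6])[C:7](N)=[C:4](N)[NH2:1]`, and two products, `[CH4:6]` and `[H]/[N:1]=[C:4](\N)[C:7](N)=[C:3]=C`. Read the labels with me. The methyl carbon C6 is bonded to C3 in the reactant, and H1 is bonded to the amino nitrogen N1. In the products the former H1 is bonded to C6. So C6-C3 breaks, N1-H1 breaks, and C6-H1 forms. How many atoms take part in the ring at the saddle point? Six, namely C6, C3, C7, C4, N1 and H1. Between the drawn pictures C4-N1 rises to a double bond, C7-C4 drops to a single bond, and C7-C3 rises to a double bond.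

Now the reasoning toward the numbers. The forecaster reasoned that a single bond from carbon to a plain methyl group is strong. It reasoned that the methyl carbon should be a poor taker of hydrogen, since it carries no lone pair to help. The forecaster judged that the product side should cost energy too, because a cumulated pair of double bonds replaces an ordinary conjugated diene. The forecaster thought that the amino groups would help somewhat. The forecaster concluded that the barrier should lie above those of common pericyclic hydrogen shifts.

What about the look of the saddle point? The forecaster argued that an energy-consuming step should have a transition state like its products. It expected C6-C3 to be strongly stretched there, and it expected C6-H1 to be already fairly well developed. The forecaster held that the transition state would be late.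

Now turn to the geometry. The calculation gives 1.51 Å for C6-H1 and 1.21 Å for N1-H1 and 2.39 Å for C6-C3 at the transition state. How much bonding is there in these three contacts? A word on the measure is due here: bond orders are Wiberg bond orders in the IAO basis and charges are IAO charges, at B3LYP-D3(BJ)/def2-SVP on the data set's geometries. The calculation gives a C6-C3 bond order of 0.31 at the transition state, a C6-H1 bond order of 0.34 and an N1-H1 bond order of 0.55. How far has each bond come? For the bond to the methyl group, C6-C3 has made 69% of its change in bond order. For the two bonds to H1, C6-H1 has made 35% of its change in bond order, and N1-H1 has made 40% of its change in bond order. Comparing the carbon-carbon bond with the new bond to hydrogen, C6-C3 is further along than C6-H1 at the transition state. As an overall figure, the three forming and breaking bonds have made 48% of their change in bond order on average at the transition state. Where does the charge sit? The calculation finds C6 with a charge of -0.62 e and H1 with a charge of 0.23 e.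

And the energies? You need the convention before any of them: the level is B3LYP-D3/TZVP in the gas phase and the energies are given in electronic energy, unless something else is named; a barrier is counted from the reactant as the data set optimised it on its own. The energies are the RGD1 data set's own, at B3LYP-D3/TZVP; the set assigned the saddle point to this reaction with a trained classifier and reports no path followed from it at a DFT level; bond orders and charges are ours, at B3LYP-D3(BJ)/def2-SVP on the data set's geometries. How high is the climb? The calculation gives a barrier of 71.3 kcal/mol in electronic energy at B3LYP-D3/TZVP in the gas phase (above the reactant as the data set optimised it on its own). Where do the two products stand? The calculation gives a reaction energy of 20.7 kcal/mol in electronic energy at B3LYP-D3/TZVP in the gas phase (between the molecules of the two sides, each as the data set optimised it on its own). For the back reaction it gives a reverse barrier of 50.6 kcal/mol in electronic energy at B3LYP-D3/TZVP in the gas phase (above the separate products, each as the data set optimised it on its own).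

Now go through the guesses one by one. On the barrier, the blind forecast of 62.0 kcal/mol for the barrier in electronic energy at B3LYP-D3/TZVP in the gas phase (above the reactant as the data set optimised it on its own) came out 9.3 kcal/mol too low. On the new bond to hydrogen, the blind forecast of 1.40 Å for C6-H1 at the transition state came out 0.11 Å too short, which counts as a hit. On the bond to the methyl group, the forecast of 2.20 Å for C6-C3 came out 0.19 Å too short. On the place of the saddle point, the blind forecast that the transition state would be late does not hold: the saddle point is central.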